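At the reactant end of the path I have two separate molecules on the page, and the labelled reaction is `CC/[CH:4]=[S+:6]/[O-:7].FC(F)(F)[C:2]#[C:5]C(F)(F)F>>CC[C@@H:4]1[S:6][O:7][C:5](C(F)(F)F)=[C:2]1C(F)(F)F`. The step drawn here, read from left to right, is a 1,3-dipolar cycloaddition of a sulfine (a thiocarbonyl oxide) to an alkyne.

Take the left side. C4 carries a hydrogen and an ethyl group and is double-bonded to S6. S6 holds a formal plus charge, and O7, bonded to S6, holds a formal minus charge. In the alkyne, C2 and C5 are triple-bonded, and each of them bears a trifluoromethyl group. At this end of the path there is no bond between C4 and C2, and none between O7 and C5.

Now the right side. The drawing has two new bonds: C4-C2 forms and O7-C5 forms. The carbon end of the sulfine goes to C2, and its oxygen end goes to C5. That closes a ring of five atoms, running C4, S6, O7, C5, C2 and back to C4. The formal charges are gone. C4-S6 drops to a single bond, and C2 and C5 end up joined by a double bond. S6 and O7 are joined by a single line on both sides of the drawing. The trifluoromethyl groups stay on C2 and C5, so the new ring carries them on neighbouring carbons. The ethyl group and the hydrogen stay on C4, which is now a stereocentre.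

Two conventions hold for everything below. Unless something else is named, an energy here is an electronic energy at B3LYP-D3(BJ)/def2-SVP in the gas phase, and a barrier is counted from the complex of the two partners. The bond orders are of Wiberg's kind, in the IAO basis and the charges are IAO charges.

How high is the barrier on the way to this ring? The calculation gives a barrier in electronic energy above the complex of the two partners at B3LYP-D3(BJ)/def2-SVP in the gas phase that comes to 10.8 kcal/mol. Right beside it the computed result has a barrier in electronic energy above the complex of the two partners at ωB97M-V/def2-TZVP//B3LYP-D3(BJ)/def2-SVP in the gas phase that comes to 17.5 kcal/mol.

Where does the transition state lie? The transition state lies at 42% of the stretch of the path in which the bonds change. At that spot the atoms to watch are C4 and C2, along with O7 and C5. At 42% of the stretch of the path in which the bonds change the electronic energy at B3LYP-D3(BJ)/def2-SVP in the gas phase is 10.8 kcal/mol above the complex of the two partners, with C4-C2 at 2.40 Å (bond order 0.26), O7-C5 at 2.01 Å (0.34).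

How far have the bond changes come at the transition state? Judged by how far the bond changes have come at the transition state, 27% on average (under 40% early, over 60% late), the transition state is early; the per cent of the stretch says where it lies on the way, which is another measure. The path runs in one stage.

Look once more at C4-C2 and O7-C5. At 100% of the stretch of the path in which the bonds change the electronic energy at B3LYP-D3(BJ)/def2-SVP in the gas phase is 38.1 kcal/mol below the complex of the two partners, with C4-C2 at 1.62 Å (bond order 0.95), O7-C5 at 1.37 Å (1.06). At 100% of that stretch the path is not yet at its end: the energy there lies 26.7 kcal/mol above the minimum at the product end of the path. For the step as drawn, the calculation finds a reaction energy in electronic energy between the minima at the two ends of the path at B3LYP-D3(BJ)/def2-SVP in the gas phase that comes to -64.8 kcal/mol. A basis as small as def2-SVP describes oxidised sulfur poorly. For steps of this kind the more reliable ωB97M-V/def2-TZVP puts the reaction energy about 8 kcal/mol higher than B3LYP-D3(BJ)/def2-SVP does, which would make it about -57 kcal/mol for this step.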